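`N#Cc1cccc(/[CH:5]=[CH:3]\[CH2:1][SiH3:9])c1`

Which bonds change in the step drawn below, between which atoms, and what barrier does it carry? A silyl group with three hydrogens on silicon, Si9, sits on the methylene carbon C1; C1 is joined to the alkene carbon C3, and the other alkene carbon, C5, carries a benzene ring and one hydrogen: `N#Cc1cccc(/[CH:5]=[CH:3]\[CH2:1][SiH3:9])c1>>N#Cc1cccc([C@H:5]([CH:3]=[CH2:1])[SiH3:9])c1`. The step drawn here, read from left to right, is a 1,3-silyl shift of an allylsilane.

The reactant is one neutral molecule, and the product contains the same atoms. Across the C3-C5 double bond, the benzene ring on C5 and the methylene carbon C1 stand cis, as the drawing specifies. C3 bears one hydrogen and links the two ends of the three-carbon chain. The ring carries a cyano group meta to this chain, and neither the cyano group nor any ring atom appears among the bonds that change. The reacting atoms are Si9, C1, C3 and C5.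

The Si9-C1 bond breaks and the new Si9-C5 bond forms, so silicon exchanges one end of the three-carbon chain for the other. The C3-C5 double bond drops to a single bond, and C1-C3 rises to a double bond. Silicon keeps its three hydrogens, and each carbon of the chain keeps the hydrogens it had.

New in the product are the Si9-C5 bond and a terminal alkene: C5 now bears silicon, the ring, one hydrogen and C3, and is drawn as a stereocentre of one defined configuration, while C1 is a methylene end with no silicon on it.

Both barriers are electronic energies in the gas phase, counted from the reactant at its lowest located minimum, on geometries from B3LYP-D3(BJ)/def2-SVP. Between B3LYP-D3(BJ)/def2-SVP and ωB97M-V/def2-TZVP this step's barrier moves by 0.0 kcal/mol: from 48.1 kcal/mol to 48.1 kcal/mol. In its class, 138 steps computed alike, the same change comes to -1.5 kcal/mol in the median and to between -2.7 kcal/mol and 0.0 kcal/mol in eight of ten: this step lies at the upper edge of that span. In eight of ten or more of these steps the class's median, added to the barrier at B3LYP-D3(BJ)/def2-SVP, gave the barrier at ωB97M-V/def2-TZVP to within 1.5 kcal/mol: on a next step of the class computed alike allow for that much. For this step the sum is 46.6 kcal/mol and the barrier at ωB97M-V/def2-TZVP 48.1 kcal/mol: 1.5 kcal/mol apart, within the allowance; with nothing added the two barriers lie 0.0 kcal/mol apart; this step is one of the 138 steps counted.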